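The reactant `C=[N:6]C(=C)/[C:2](C)=[CH:8]\N` is an open chain. N6 is an imine nitrogen that carries a methylene group and is bonded to a carbon bearing a terminal methylene. That carbon is joined to C2, which carries a methyl group, and C2 is double-bonded to C8, which carries an amino group and one hydrogen. In the product `C=C1[C-:2](C)[C@H:8](N)[N+:6]1=C` a four-membered ring has closed. As drawn, N6 has a formal positive charge and keeps its methylene, and C2 has a formal negative charge and keeps its methyl. Only C8-N6 forms. C2-C8 drops to a single bond. The labelled reaction is `C=C([N:6]=C)/[C:2](C)=[CH:8]\N>>C=C1[N+:6](=C)[C@@H:8](N)[C-:2]1C`.

From the structures alone, the forecaster reasoned that the open conjugated chain is a comfortable starting point. It reasoned that the product joins a small ring with separated charges, which nothing would solvate in the gas phase. The product should therefore lie high above the reactant, and the barrier would have to cover at least that gap. The forecaster mistakenly argued that the pairing of atoms runs against the natural polarization of the enamine, which in fact makes C2 the nucleophilic end and C8 the more positive one, and inferred from that premise that C8 should be the unwilling partner of a weakly nucleophilic nitrogen. It reasoned that the amino group would resist pyramidalization at C8 until the ring is almost closed. The forecaster concluded that the transition state would be late. With a single bond forming and no intermediate in sight, the path was expected to be one climb to one saddle point, in one stage.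

Two conventions come first. For the energies, barriers are counted from the minimum at the reactant end of the path; unless something else is named they are given in electronic energy, in the gas phase, at B3LYP-D3(BJ)/def2-SVP. For the bonding, charges are IAO charges and bond orders are Wiberg bond orders in the IAO basis.

The thing to watch along the path is the gap between C8 and N6, together with the height reached. Near the middle of the bond-changing stretch, at 52% of the stretch of the path in which the bonds change the electronic energy at B3LYP-D3(BJ)/def2-SVP in the gas phase is 55.9 kcal/mol above the minimum at the reactant end of the path, with C8-N6 at 1.99 Å (bond order 0.34). Where is the saddle point on this scale? In the computed path the transition state lies at 65% of the stretch of the path in which the bonds change. The next place to inspect is on the product side of the saddle point, again with an eye on the new bond: at 73% of the stretch of the path in which the bonds change the electronic energy at B3LYP-D3(BJ)/def2-SVP in the gas phase is 57.0 kcal/mol above the minimum at the reactant end of the path, with C8-N6 at 1.80 Å (bond order 0.58).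

The top of the profile corresponds to a 57.5 kcal/mol barrier in electronic energy above the minimum at the reactant end of the path at B3LYP-D3(BJ)/def2-SVP in the gas phase. A single-point energy on the same geometries gives a 60.0 kcal/mol barrier in electronic energy above the minimum at the reactant end of the path at ωB97M-V/def2-TZVP//B3LYP-D3(BJ)/def2-SVP in the gas phase. On the height, the blind forecast of 40.0 kcal/mol for the barrier in electronic energy above the minimum at the reactant end of the path at B3LYP-D3(BJ)/def2-SVP in the gas phase lies 17.5 kcal/mol under the calculated value. The blind forecast that the transition state would be late does not hold: judged by how far the bond changes have come, the transition state is central. As for the course of the bond changes, the forecast that the path would run in one stage holds: along the path the bonds change in one stage.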